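In `C[N+:2](=[CH2:1])[CH-:6]/[C:10](C)=[C:8](/C1OCCO1)[CH3:3]` the nitrogen N2 carries a methyl group and is doubly bonded to the methylene end C1, which bears two hydrogens and nothing else. N2 also holds C6, and the formal charges sit on these two atoms: positive on N2, negative on C6. C6 bears one hydrogen and is joined to C10, which carries a methyl group and is doubly bonded to C8. C8 carries a dioxolane ring through the carbon between its two oxygen atoms. C8 also holds the methyl carbon C3, and H3 is one of the hydrogens of C3. The chain from C3 through C8, C10, C6 and N2 to C1 links the two ends of the reacting system.

The step is drawn as `C[N+:2](=[CH2:1])[CH-:6]/[C:10](C)=[C:8](/C1OCCO1)[CH3:3]>>C[N:2]([CH3:1])/[CH:6]=[C:10](/C)[C:8](C1OCCO1)=[CH2:3]`. The step drawn here, read from left to right, is a [1,6] shift of hydrogen from a methyl group, cis to the dipole on the far carbon of the vinyl group, to the methylene end of a vinyl azomethine ylide, giving an N-methyl-1-aminodiene.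

As drawn, H3-C3 breaks and H3-C1 forms, so C1 becomes a methyl carbon on N2 and C3 becomes a methylene end on C8. In the same drawing, C3-C8 rises to a double bond, C8-C10 drops to a single bond, C10-C6 rises to a double bond and N2-C1 drops to a single bond. The formal charges are gone from the right-hand structure. The dioxolane ring, the methyl group on N2 and the methyl group on C10 are drawn alike on both sides.

The drawing leaves the energies open, and the path is the place to read them. Charges are IAO charges and bond orders are Wiberg bond orders in the IAO basis. For all that comes next, here the level is B3LYP-D3(BJ)/def2-SVP in the gas phase, energies are told in electronic energy and a barrier is measured from the minimum at the reactant end of the path, save where something else is named. Along the path the bonds change in one stage.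

Where on the path does the transition state lie? The transition state is reached at 38% of the stretch of the path in which the bonds change.

How high does the step climb? The calculation gives a barrier that comes to 2.7 kcal/mol above the minimum at the reactant end of the path, in electronic energy at B3LYP-D3(BJ)/def2-SVP in the gas phase. Beside that figure stands a barrier that comes to 5.5 kcal/mol above the minimum at the reactant end of the path, in electronic energy at ωB97M-V/def2-TZVP//B3LYP-D3(BJ)/def2-SVP in the gas phase.

How far have the forming and breaking bonds come at the transition state? The two forming and breaking bonds have made 32% of their change in bond order at the transition state, on average: by that measure (under 40% early, over 60% late) it is early; where it lies on the way, in per cent of the stretch, is another measure.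

The atoms to look at next are H3, C1 and C3. At 50% of the stretch of the path in which the bonds change, the electronic energy at B3LYP-D3(BJ)/def2-SVP in the gas phase is 0.4 kcal/mol below the minimum at the reactant end of the path, with H3-C1 at 1.33 Å (bond order 0.58), H3-C3 at 1.45 Å (0.36).

H3-C1 and H3-C3 remain the bonds to read. At 96% of that stretch the energy is -17.0 kcal/mol, with H3-C1 at 1.11 Å (bond order 0.89), H3-C3 at 1.99 Å (0.05).

From the point at 96% of that stretch the energy has 6.4 kcal/mol yet to fall to the minimum at the product end of the path. For the step as a whole, the calculation has a reaction energy that comes to -23.4 kcal/mol between the minima at the two ends of the path, in electronic energy at B3LYP-D3(BJ)/def2-SVP in the gas phase.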